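Let us start with what the board shows: `CC(C)(c1ccc(F)cc1)[C:4]#[CH:6].C[S:5][OH:7]>>CC(C)(c1ccc(F)cc1)/[CH:4]=[CH:6]/[S@:5](C)=[O:7]`. On C4 of the triple bond sits a quaternary carbon carrying two methyl groups and a fluorine-bearing benzene ring. C6, the other alkyne carbon, carries only its own hydrogen. Across from them, S5 bears a methyl group and O7, and O7 bears H7. Partner A is `[CH:6]#[C:4]C(C)(C)c1ccc(F)cc1`, which bears C4 and C6, and partner B is `C[S:5][OH:7]`, which bears H7, S5 and O7.

The step drawn here, read from left to right, is a syn addition of a sulfenic acid to an alkyne over five centres, giving the vinyl sulfoxide.

Comparing the two sides of the drawing, we see two new bonds, C4-H7 and C6-S5, and one bond that breaks, O7-H7. S5 has to reach C6, while H7 has to travel from O7 to C4. So let us put our questions on the board. What do the three bonds measure at the saddle point? Does H7 leave O7 in the same motion that brings it to C4? Which partner gives electrons? What does it cost to bend each partner into shape?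

We begin with the geometry. The optimised saddle point, which has a single imaginary frequency of 914i cm-1, shows 1.46 Å for C4-H7 and 2.35 Å for C6-S5 and 1.16 Å for O7-H7 at the transition state. For comparison, the ends of the path give O7-H7 measuring 0.98 Å at the reactant end of the path, C4-H7 measuring 1.10 Å at the product end of the path and C6-S5 measuring 1.81 Å.

By bond order is meant the Wiberg bond order in the IAO basis, by charge the IAO charge, at B3LYP-D3(BJ)/def2-SVP. With that settled, how far has each bond come? In the calculation, C4-H7 stands at 36% of its change in bond order at the transition state, C6-S5 stands at 47% of its change in bond order, and O7-H7 stands at 37% of its change in bond order. On average the three forming and breaking bonds stand at 40% of their change in bond order, and this is an early transition state. The path runs in one stage.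

Now we follow the moving hydrogen. Along the path O7-H7 and C4-H7 change together, and O7-H7 and C4-H7 are about equally far along at the transition state. Looking at the motion across the saddle point, C4-H7 makes up 56% of the stretching of the three forming and breaking bonds in the imaginary mode, O7-H7 makes up 43% of the stretching of the three forming and breaking bonds in the imaginary mode and C6-S5 makes up 1% of the stretching of the three forming and breaking bonds in the imaginary mode.

Next, the electrons. Partner B has given up 0.18 e of charge at the transition state, and partner A has taken up 0.18 e of charge at the transition state. Sulfur is worth a look here: the calculation has S5 with a charge of 0.32 e at the reactant end of the path and S5 with a charge of 0.64 e at the transition state.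

Energies come last. Unless something else is named, barriers are counted from the complex of the two partners and given in free energy (harmonic, 1 M), in the gas phase, at PBE0-D3(BJ)/def2-TZVP//B3LYP-D3(BJ)/def2-SVP. What does the bending cost? The electronic distortion energy of partner A at B3LYP-D3(BJ)/def2-SVP in the gas phase, 18.9 kcal/mol, and that of partner B, 18.6 kcal/mol, are about the same. Opposite those costs stands an electronic interaction energy of -28.3 kcal/mol between the two distorted partners at the transition state at B3LYP-D3(BJ)/def2-SVP in the gas phase.

How high is the climb, then? The computed saddle point stands at a barrier of 14.7 kcal/mol above the complex of the two partners, in free energy (harmonic, 1 M) at PBE0-D3(BJ)/def2-TZVP//B3LYP-D3(BJ)/def2-SVP in the gas phase. And where does the step end? It closes with a -25.8 kcal/mol reaction energy between the minima at the two ends of the path, in free energy (harmonic, 1 M) at PBE0-D3(BJ)/def2-TZVP//B3LYP-D3(BJ)/def2-SVP in the gas phase. For steps of this kind the more reliable ωB97M-V/def2-TZVP puts the barrier about 7 kcal/mol higher than PBE0-D3(BJ)/def2-TZVP does. For steps of this kind ωB97M-V/def2-TZVP puts the reaction energy about 6 kcal/mol higher than PBE0-D3(BJ)/def2-TZVP does, which would make it about -20 kcal/mol in free energy for this step.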